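How high is the barrier in `C[C:1](=[O:10])[C:4](C1CCC1)=[C:8]=[O:6].C[C:5](C(F)(F)F)=[O:3]>>C[C:1]1=[C:4](C2CCC2)[C:8](=[O:6])[O:3][C@:5](C)(C(F)(F)F)[O:10]1`, and which bonds have to change on the way?

Two bonds have to be made: O10-C5 and C8-O3. O10 is the oxygen of the acetyl group on the ketene, and O10-C5 is a new bond from it to C5, the carbonyl carbon of the ketone. C8 is the central carbon of the ketene, and C8-O3 is a new bond from it to O3, the oxygen of the ketone. No bond is broken outright in the drawn structures. Three bonds give up their double-bond status instead: O10-C1 drops to a single bond, C4-C8 drops to a single bond, and C5-O3 drops to a single bond. C1-C4, a single bond in the ketene, rises to a double bond.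

Now walk round the product to see what has been built. Start at C1, which keeps its methyl group and has its double bond to C4. C4 keeps the cyclobutyl group and is joined to C8. C8 carries O6 as a carbonyl oxygen and is joined to O3. O3 is joined to C5, and C5 is joined through O10 back to C1. That makes a six-membered ring with two ring oxygens, and both of them sit on C5. C5 now bears four different groups: methyl, trifluoromethyl, O3 and O10, and the product is drawn with one configuration there. No bond of the four-membered ring changes, and no bond to fluorine changes either. The product holds every atom of the two starting molecules, so nothing leaves in this step.

No structure was relaxed in a solvent: each number there rests on single points at the gas-phase geometries and is set against the gas phase; energies are electronic, at B3LYP-D3(BJ)/def2-SVP, the barrier counted from the complex of the two partners; 0.5 kcal/mol or less counts as about the same. The calculation finds a barrier of 13.2 kcal/mol in the gas phase. The conductor-like model lowers the barrier by 0.6 kcal/mol in acetonitrile and lowers it by 0.3 kcal/mol in toluene: the second counts as about the same as in the gas phase. SMD lowers the barrier by 0.9 kcal/mol in acetonitrile and lowers it by 0.5 kcal/mol in toluene: the second counts as about the same as in the gas phase. Which of the two continuum models is used, the conductor-like one or SMD, moves the barrier by no more than 0.5 kcal/mol for either solvent. Charges are IAO charges. The labelled atoms are C1 and O10 of the acetyl group, C4, C8 and O6 of the ketene, and C5 and O3 of the ketone; at them O10-C5 and C8-O3 form, C1-C4 rises to a double bond, and O10-C1, C4-C8 and C5-O3 each drop to a single bond. At the transition state the labelled atoms bear about as much charge, signs aside, as at the reactant end of the path. Take 100 steps computed alike whose labelled atoms bear about as much charge, signs aside, at the transition state: acetonitrile in the conductor-like model lowers the barrier in 47 of them, leaves it about the same in 35 and raises it in 18; this step is among the 47 with the lower barrier; in SMD acetonitrile lowers this step's barrier.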